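Let us put the reactant on the board, `C/[CH:9]=[CH:7]/[CH2:2][CH2:4]/[CH:5]=[CH:6]/c1ccoc1`, and read what sits where. C9 carries a methyl group and is doubly bonded to C7. C7 is joined to the methylene C2, C2 to the methylene C4, and C4 to C5. C5 is doubly bonded to C6, and C6 carries the furan ring, attached through one of the ring carbons that is not next to the oxygen. So we have two alkenes held apart by a two-carbon tether, with one substituent at each outer end.

Now the product, `C[C@@H:9]([CH:7]=[CH2:2])[C@H:6](c1ccoc1)[CH:5]=[CH2:4]`. C9-C6 forms, joining the methyl-bearing carbon to the furyl-bearing carbon, and both become stereocentres. C2-C4 breaks, the link in the middle of the tether. C7-C2 rises to a double bond and C4-C5 rises to a double bond, which leaves two vinyl groups. C9-C7 drops to a single bond and C5-C6 drops to a single bond. At the saddle point the reacting atoms form a ring of six atoms, and its shape is a boat. The saddle point and the minima on both sides of it were optimised at B3LYP-D3(BJ)/def2-SVP; every other level we look at is a single point on those structures.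

What do we want to know? How high is the climb to this boat saddle point at the geometry's own level? What does each other level give for it? And by how much does each differ from the geometry's own level?

We need a convention before any energy goes on the board: barriers are counted from the reactant at its lowest located minimum; unless something else is named they are given in electronic energy, in the gas phase, at B3LYP-D3(BJ)/def2-SVP.

For the climb itself, the barrier in electronic energy above the reactant at its lowest located minimum in the gas phase, always with the saddle point and the minima on both sides as optimised at B3LYP-D3(BJ)/def2-SVP, comes to 40.2 kcal/mol at B3LYP-D3(BJ)/def2-SVP, 46.2 kcal/mol at B3LYP/def2-SVP, 40.6 kcal/mol at B3LYP-D3(BJ)/6-31G(d) and 44.5 kcal/mol at PBE0-D3(BJ)/def2-SVP.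

The reaction energy comes next, beginning with the geometry's own level, where the calculation finds an 8.2 kcal/mol reaction energy in electronic energy between the separate, relaxed molecules of the two sides at B3LYP-D3(BJ)/def2-SVP in the gas phase. With the dispersion term left out of the name we have a 12.5 kcal/mol reaction energy in electronic energy between the separate, relaxed molecules of the two sides at B3LYP/def2-SVP//B3LYP-D3(BJ)/def2-SVP in the gas phase. With the other basis set the result is an 8.2 kcal/mol reaction energy in electronic energy between the separate, relaxed molecules of the two sides at B3LYP-D3(BJ)/6-31G(d)//B3LYP-D3(BJ)/def2-SVP in the gas phase. With the other functional it is an 8.6 kcal/mol reaction energy in electronic energy between the separate, relaxed molecules of the two sides at PBE0-D3(BJ)/def2-SVP//B3LYP-D3(BJ)/def2-SVP in the gas phase.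

Now the shifts of the barrier, in the same order of levels. Set against B3LYP-D3(BJ)/def2-SVP, B3LYP/def2-SVP//B3LYP-D3(BJ)/def2-SVP raises the barrier, counted from the reactant at its lowest located minimum, by 6.0 kcal/mol, both in electronic energy in the gas phase. Set against B3LYP-D3(BJ)/def2-SVP, B3LYP-D3(BJ)/6-31G(d)//B3LYP-D3(BJ)/def2-SVP moves the barrier, counted from the reactant at its lowest located minimum, by 0.4 kcal/mol, which counts as about the same, both in electronic energy in the gas phase. Set against B3LYP-D3(BJ)/def2-SVP, PBE0-D3(BJ)/def2-SVP//B3LYP-D3(BJ)/def2-SVP raises the barrier, counted from the reactant at its lowest located minimum, by 4.3 kcal/mol, both in electronic energy in the gas phase.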